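`CC(C)(C)[N+:7](=[CH2:5])[O-:8].C[C:2]#[CH:3]`

On the nitrogen N7 of `CC(C)(C)[N+:7](=[CH2:5])[O-:8]` sits a tert-butyl group, its central carbon bonded to N7 and to three methyl groups. Next to N7, C5 is an unsubstituted methylene end, and O8 is bonded to N7 alone. In `C[C:2]#[CH:3]` a methyl group sits on C2, and C3 is the terminal carbon, bearing one hydrogen. The reaction as drawn is `CC(C)(C)[N+:7](=[CH2:5])[O-:8].C[C:2]#[CH:3]>>CC(C)(C)[N:7]1[CH2:5][C:2](C)=[CH:3][O:8]1`. The step drawn here, read from left to right, is a 1,3-dipolar cycloaddition of a nitrone to an alkyne.

The nitrone brings the chain C5, N7, O8 to the reaction. The double bond runs between C5 and N7, N7 carries the formal positive charge, and O8 carries the formal negative charge. The alkyne brings C2 and C3, joined by the triple bond. Two bonds form in this step. C5-C2 joins the methylene carbon to the methyl-bearing alkyne carbon, and O8-C3 joins the oxygen to the hydrogen-bearing alkyne carbon. C5-N7 drops to a single bond, and C2-C3 drops from a triple to a double bond. The bond between N7 and O8 is drawn single on both sides of the arrow. At the saddle point the reacting atoms form a ring of five atoms.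

What is new in `CC(C)(C)[N:7]1[CH2:5][C:2](C)=[CH:3][O:8]1` is a ring of five atoms, closed by C5-C2 and O8-C3, with no formal charge on any atom. Its one double bond lies between C2, which bears the methyl group, and C3, which bears the hydrogen.

Geometries from B3LYP-D3(BJ)/def2-SVP; on them electronic energies in the gas phase, barriers from the separated molecules. The barrier of this step: 17.9 kcal/mol at B3LYP/def2-SVP; 11.3 kcal/mol at B3LYP-D3(BJ)/def2-SVP; the move, -6.6 kcal/mol. In its class, 194 steps computed alike, the same change comes to -7.7 kcal/mol in the median and to between -9.1 kcal/mol and -6.1 kcal/mol in eight of ten: this step lies inside that span. What to allow for on a next step of this class computed alike: 1.6 kcal/mol around the barrier at B3LYP/def2-SVP with the class's median added, as in eight of ten or more of these steps. Held against this step: the sum, 10.2 kcal/mol, lies 1.1 kcal/mol from the barrier at B3LYP-D3(BJ)/def2-SVP, 11.3 kcal/mol: inside the allowance.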